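How much of the bonding in this step is in place at its saddle point, and what does it cost to get there?

The step as drawn is `CC(=O)[C:3]#[N+:1][S-:5].C[N:7]=[CH2:8]>>CC(=O)[C:3]1=[N:1][S:5][N:7](C)[CH2:8]1`. As drawn, from left to right, this step is a 1,3-dipolar cycloaddition of a nitrile sulfide to an imine. This way round is one of two ways in which these two partners could add; calculation alone does not settle which way such partners take in an experiment.

Which atoms take part, and what sits beside them? Of the two molecules, partner A is `CC(=O)[C:3]#[N+:1][S-:5]`, which bears N1, C3 and S5, and partner B is `[CH2:8]=[N:7]C`, which bears N7 and C8. In partner A the atoms C3, N1 and S5 stand in a row, and a methyl ketone group sits on C3. As drawn, N1 carries a formal positive charge and S5 a formal negative one. In partner B a methyl group sits on N7, and C8 is a methylene end.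

Which bonds change? Two bonds form, C3-C8 and S5-N7, and no bond breaks as drawn. C8-N7 drops to a single bond, and the triple C3-N1 drops to a double bond. The product holds a five-membered ring, and both formal charges are gone from it.

How far has each new bond come at the saddle point? In what comes next, by bond order is meant the Wiberg bond order in the IAO basis, by charge the IAO charge, at B3LYP-D3(BJ)/def2-SVP. The optimised structure has 2.06 Å for C3-C8 and 2.77 Å for S5-N7 at the transition state. The finished ring holds C3-C8 at 1.53 Å at the product end of the path and S5-N7 at 1.75 Å. In terms of bonding, the saddle point carries a bond order of 0.36 for C3-C8 at the transition state and a bond order of 0.23 for S5-N7. C3-C8 stands at 37% of its change in bond order, and S5-N7 stands at 24% of its change in bond order.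

And the two multiple bonds of the starting molecules? Here the saddle point carries a bond order of 2.03 for C3-N1 and a bond order of 1.64 for C8-N7.

Where, then, does this structure lie on the way from reactants to product? The two forming bonds have made 31% of their change in bond order on average, and the saddle point is early. The path runs in one stage.

Does charge pass from one partner to the other on the way up? The calculation finds a net charge of 0.01 e on partner A at the transition state and a net charge of -0.01 e on partner B at the transition state.

What does the climb cost, and where does that cost lie? Energies come in here, and unless something else is named, an energy here is a free energy (harmonic, 1 atm) at ωB97X-D/def2-SVP on geometries from B3LYP-D3(BJ)/def2-SVP in the gas phase and a barrier is counted from the separated molecules. Bending each partner into shape has its own price: the electronic distortion energy of partner B at B3LYP-D3(BJ)/def2-SVP in the gas phase, 5.9 kcal/mol, is smaller than that of partner A, 16.6 kcal/mol. Once in place, the two partners meet with an electronic interaction energy of -16.1 kcal/mol between the two distorted partners at the transition state at B3LYP-D3(BJ)/def2-SVP in the gas phase. For the saddle point as a whole, the calculation has a barrier of 6.5 kcal/mol in electronic energy above the separated molecules at B3LYP-D3(BJ)/def2-SVP in the gas phase.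

How high is the step in free energy? The climb comes out as a barrier of 23.9 kcal/mol in free energy (harmonic, 1 atm) above the separated molecules at ωB97X-D/def2-SVP//B3LYP-D3(BJ)/def2-SVP in the gas phase.

Where does the step end? The ring closes with a -25.1 kcal/mol reaction energy in free energy (harmonic, 1 atm) between the separate, relaxed molecules of the two sides at ωB97X-D/def2-SVP//B3LYP-D3(BJ)/def2-SVP in the gas phase.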